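In `C/[CH:8]=[C:5](\[NH2:6])[C:2]1(O)OO1>>C[CH:8]([C-:5]=[NH2+:6])[C:2]1(O)OO1` one bond has to be made, C2-C8, and one has to be broken, C2-C5. Its class: steps of two public data sets, computed anew, in which bonds between the same elements form, break and change their order in the same pattern.

Four labelled atoms take part, C2, C5, N6 and C8; the oxygens and the methyl carbon carry no label. Read the left-hand molecule as you read any substrate on a scheme. It is a neutral open-chain enamine: C5 and C8 share a carbon-carbon double bond, C8 carries a methyl group and one hydrogen, and C5 carries the amino group, whose nitrogen is N6. The third bond at C5 goes to C2. C2 has four single bonds and no hydrogen: one to C5, one to a hydroxyl group and two to ring oxygens. That ring is three-membered, one carbon and two oxygens bonded to each other, a dioxirane, and it appears unchanged on both sides of the arrow.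

The change is a shift of one carbon from one end of the double bond to the other. C2-C5 breaks and C2-C8 forms, so C2 ends up on the methyl-bearing carbon with its ring and hydroxyl group still attached. C5-C8 drops to a single bond, and C5-N6 rises to a double bond. Every hydrogen stays on the atom that holds it in the reactant. What is new in the product: C8 is a saturated carbon bearing the methyl group, a hydrogen, C2 and C5; C5 has two bonds, no hydrogen and a formal negative charge; N6 has a formal positive charge beside it. The product is a neutral isomer of the reactant, with those two charges on neighbouring atoms.

On geometries from B3LYP-D3(BJ)/def2-SVP throughout: electronic energies in the gas phase, with barriers from the minimum at the reactant end of the path. -0.4 kcal/mol: by so much this step's barrier moves from B3LYP/def2-SVP, 74.8 kcal/mol, to B3LYP-D3(BJ)/def2-SVP, 74.4 kcal/mol. Over 116 steps of the class, computed alike, that change has a median of -0.1 kcal/mol; its middle eight tenths run from -0.6 kcal/mol to +0.3 kcal/mol: this step lies inside that span. The class's median move, -0.1 kcal/mol, is small: what counts on a next step of this class computed alike is the allowance: the barrier at B3LYP/def2-SVP with the median added came within 0.5 kcal/mol of the barrier at B3LYP-D3(BJ)/def2-SVP in eight of ten or more of these steps. On this step itself 74.8 kcal/mol with the median added gives 74.7 kcal/mol, 0.3 kcal/mol from the 74.4 kcal/mol at B3LYP-D3(BJ)/def2-SVP: within that allowance; taken as it is, the barrier at B3LYP/def2-SVP misses that at B3LYP-D3(BJ)/def2-SVP by 0.4 kcal/mol; this step is itself among the 116 steps counted.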